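`C[CH:6]1[CH2:2][NH:9][CH:5](N)[CH:7]1C`

Let us start with what hangs on the ring. C5 carries an amino group and has N9 as its neighbour on one side and C7 on the other. C7 carries a methyl group, and its neighbour C6 carries another. C2 is a bare methylene between C6 and N9, and N9 has one hydrogen. Counted round, that makes a saturated ring of five atoms, one of them nitrogen.

The step as drawn is `C[CH:6]1[CH2:2][NH:9][CH:5](N)[CH:7]1C>>N[CH-:5][NH+:9]=[CH2:2].C/[CH:6]=[CH:7]/C`. On the right of the arrow the ring is gone and two fragments stand apart. One is `C/[CH:6]=[CH:7]/C`, an alkene of four carbons with the methyl groups on C6 and C7. The other is `[CH2:2]=[NH+:9][CH-:5]N`, with a formal plus charge on N9, a formal minus charge on C5, and the amino group still on C5. Reading across the arrow, C5-C7 breaks and C6-C2 breaks. C2-N9 rises to a double bond, and C7-C6 rises to a double bond. C5-N9 is drawn single on both sides.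

What would one expect from these structures alone? The forecaster reasoned that this is the reverse of a cycloaddition of the ylide fragment onto the alkene. It reasoned that the reverse step would carry the whole reaction energy plus the forward barrier. It expected the amino group on C5 to help a little by delocalizing into the ylide carbon. It expected the two methyl groups to stabilize the emerging alkene. These two effects should put the barrier slightly below the crudest estimate. The forecaster pictured a single transition state with no intermediate, one continuous stage. The forecaster expected C5-C7 to loosen ahead of C6-C2. It reasoned that the amino group on C5 and the methyl group on C7 would stabilize the cleavage of C5-C7 at both ends, and that the bare methylene C2 would become the iminium carbon only later. The forecaster reasoned that the transition state should be late because the step would be strongly endothermic.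

Now we walk the path from the ring toward the two fragments. Barriers are counted from the minimum at the reactant end of the path; unless something else is named they are given in electronic energy, in the gas phase, at B3LYP-D3(BJ)/def2-SVP. For the bonds, by bond order is meant the Wiberg bond order in the IAO basis. At the transition state the reacting atoms form a ring of five atoms, and the two bonds to keep our eyes on are C5-C7 and C6-C2. How long are they on the climb, and what has the climb cost at that spot? 27% into the stretch of the path in which the bonds change, the electronic energy at B3LYP-D3(BJ)/def2-SVP in the gas phase stands at 46.4 kcal/mol above the minimum at the reactant end of the path; C5-C7 is 2.11 Å long (bond order 0.71), C6-C2 is 1.92 Å long (0.78).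

Where on the stretch does the top of the climb come? The transition state comes at 61% of the stretch of the path in which the bonds change. The blind forecast that the transition state would be late holds: judged by how far the bond changes have come, the transition state is late. How high is that top? The saddle point carries a barrier in electronic energy above the minimum at the reactant end of the path at B3LYP-D3(BJ)/def2-SVP in the gas phase that comes to 68.2 kcal/mol. Beside it stands a barrier in electronic energy above the minimum at the reactant end of the path at ωB97M-V/def2-TZVP//B3LYP-D3(BJ)/def2-SVP in the gas phase that comes to 78.1 kcal/mol. On the height of the climb, the blind forecast of 48.0 kcal/mol for the barrier in electronic energy above the minimum at the reactant end of the path at B3LYP-D3(BJ)/def2-SVP in the gas phase lies 20.2 kcal/mol under the calculated value. The blind forecast that the path would run in one stage holds: the path has a single stage.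

Do the two breaking bonds move together, or one after the other? C5-C7 reaches half of its change at 44% of the stretch of the path in which the bonds change, and C6-C2 reaches half of its change at 47% of that stretch. C5-C7 and C6-C2 are about equally far along at the transition state. As to the sequence, the blind forecast that C5-C7 would change before C6-C2 along the path stays open: the calculation does not settle it.

We go past the top and look at the two breaking bonds once more. 99% into the stretch of the path in which the bonds change, the electronic energy at B3LYP-D3(BJ)/def2-SVP in the gas phase stands at 63.0 kcal/mol above the minimum at the reactant end of the path; C5-C7 is 2.96 Å long (bond order 0.05), C6-C2 is 2.92 Å long (0.05). At 99% of that stretch the path is not yet at its end: the energy there lies 2.9 kcal/mol above the minimum at the product end of the path. The calculation gives a 60.1 kcal/mol reaction energy in electronic energy between the minima at the two ends of the path at B3LYP-D3(BJ)/def2-SVP in the gas phase.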